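Bonds to make and break in `CO[CH2:2][C:3][Cl:5]>>CO/[CH:2]=[CH:3]/[Cl:5]`: H2-C3 forms and H2-C2 breaks. The step drawn here, read from left to right, is a 1,2-shift of hydrogen in a singlet carbene.

Reading the drawing: on the left, C2 carries the methoxy oxygen, H2 and a second hydrogen, and C3 carries Cl5 and is bonded to C2, with no hydrogen of its own. On the right, the former H2 sits on C3, and C2-C3 has risen to a double bond. Cl5 stays on C3 in the drawing.

What is open? How far has H2 travelled from C2 towards C3 at the saddle point? Has one of the two bonds to H2 got further than the other? What is happening at C2-C3 and C3-Cl5 meanwhile? Then the energies: how high is the climb, and where does the step end?

By bond order is meant the Wiberg bond order in the IAO basis, by charge the IAO charge, at B3LYP-D3(BJ)/def2-SVP. The optimised saddle point has H2-C3 at 1.48 Å and H2-C2 at 1.23 Å at the transition state. For comparison, the two ends of the path have H2-C2 measuring 1.12 Å at the reactant end of the path and H2-C3 measuring 1.09 Å at the product end of the path. In bond order, the saddle point carries an H2-C3 bond order of 0.32 at the transition state and an H2-C2 bond order of 0.58. H2-C3 stands at 32% of its change in bond order, and H2-C2 stands at 35% of its change in bond order. At the transition state, H2-C2 and H2-C3 are about equally far along. The two forming and breaking bonds have made 33% of their change in bond order on average at the transition state, and the transition state is early. As for the overall course, the path runs in one stage.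

The remaining two bonds at C3 stand at a C2-C3 bond order of 1.29 at the transition state and a C3-Cl5 bond order of 1.12.

Which way does charge shift as H2 crosses over? The calculation has C3 with a charge of -0.15 e at the reactant end of the path, and then C3 with a charge of -0.28 e at the transition state. On the departure side it has C2 with a charge of -0.06 e at the reactant end of the path, and then C2 with a charge of 0.03 e at the transition state.

And the motion across the saddle point? This structure has a single imaginary frequency of 618i cm-1. Of the stretching of the two forming and breaking bonds in the imaginary mode, H2-C3 makes up 81%.

Now the height of the climb. Unless something else is named, an energy here is an electronic energy at M06-2X/def2-TZVP on geometries from B3LYP-D3(BJ)/def2-SVP in the gas phase, and a barrier is counted from the reactant at its lowest located minimum. For this step the calculation gives a barrier of 4.2 kcal/mol in electronic energy above the reactant at its lowest located minimum at M06-2X/def2-TZVP//B3LYP-D3(BJ)/def2-SVP in the gas phase. The step ends at a reaction energy in electronic energy between the separate, relaxed molecules of the two sides at M06-2X/def2-TZVP//B3LYP-D3(BJ)/def2-SVP in the gas phase that comes to -63.3 kcal/mol.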